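The ring in which the bonds change belongs to this reaction: `Br/[CH:3]=[CH:2]/[CH2:5][O:7][CH:9]=[CH2:6]>>Br[C@H:3]([CH2:6][CH:9]=[O:7])[CH:2]=[CH2:5]`. At the transition state the reacting atoms form a ring of six atoms, a boat: C3, C2, C5, O7, C9 and C6. Take the starting material `[CH2:6]=[CH:9][O:7][CH2:5]/[CH:2]=[CH:3]/Br` atom by atom. C6 is the terminal methylene of a vinyl group, doubly bonded to C9, and C9 carries O7. O7 is an ether oxygen, and its other neighbour is the methylene carbon C5. C5 is bonded to C2, and C2 is doubly bonded to C3, which carries the bromine, trans to C5 across that double bond. The chain therefore has a carbon-carbon double bond at each end, with the oxygen and a methylene between them: the layout of a Claisen rearrangement, with C6 and C3 as the two chain ends.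

What has to happen to reach `[CH2:5]=[CH:2][C@H:3](Br)[CH2:6][CH:9]=[O:7]`? C6-C3 forms, and that new carbon-carbon bond joins the two ends of the chain. O7-C5 breaks, which cuts the ether. C9-O7 rises to a double bond, so C9 becomes the carbon of an aldehyde group. C6-C9 drops to a single bond, and C6 is now the methylene between the aldehyde carbon and C3. C5-C2 rises to a double bond, and C5 is the terminal methylene of a new vinyl group on C3. C2-C3 drops to a single bond. Bromine stays on C3 from start to end, and no bond to it changes. In the product as drawn, C3 carries bromine, hydrogen, the vinyl group and the arm leading to the aldehyde, four different groups, so it is a stereocentre. On balance the step trades a carbon-oxygen single bond for a carbon-carbon single bond, and a carbon-carbon double bond for a carbon-oxygen double bond.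

How high is the barrier for this reorganisation of the chain? No structure was relaxed in a solvent: each number there rests on single points at the gas-phase geometries and is set against the gas phase; energies are electronic, at B3LYP-D3(BJ)/def2-SVP, the barrier counted from the minimum at the reactant end of the path; 0.5 kcal/mol or less counts as about the same. For this step the calculation finds a barrier of 31.9 kcal/mol in the gas phase. For acetonitrile, the conductor-like model lowers the barrier by 0.9 kcal/mol; SMD lowers it by 0.8 kcal/mol. For toluene, the conductor-like model lowers the barrier by 0.5 kcal/mol; SMD lowers it by 0.6 kcal/mol: the first counts as about the same as in the gas phase. In the conductor-like model the barrier comes out about the same in acetonitrile and in toluene: 0.4 kcal/mol apart. Charges are IAO charges. The labelled atoms are C3, C2, C5, O7, C9 and C6, the five carbons and the oxygen of the chain as drawn, and the bonds that change at them are C6-C3, O7-C5, C9-O7, C5-C2, C6-C9 and C2-C3. At the transition state the labelled atoms bear 0.20 e more charge, signs aside, than at the reactant end of the path. In every 100 steps computed alike whose labelled atoms bear over 0.10 e more charge, signs aside, at the transition state, acetonitrile in the conductor-like model lowers the barrier in 64, raises it in 16 and leaves it about the same in 20: this step belongs to the 64 with the lower barrier; in SMD acetonitrile lowers this step's barrier.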